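`C[c:4]1[n:8][n:3][n:7](-c2ccc(C3CCC3)cc2)[n:6]1`

Two bonds have to break here, C4-N8 and N7-N3, as drawn in `C[c:4]1[n:8][n:3][n:7](-c2ccc(C3CCC3)cc2)[n:6]1>>C[C:4]#[N+:6][N-:7]c1ccc(C2CCC2)cc1.[N:8]#[N:3]`. The step drawn here, read from left to right, is a loss of dinitrogen from a 2-substituted tetrazole to a nitrile imine. The starting material is a tetrazole: a five-membered ring made of four nitrogens and one carbon. Its ring atoms run C4, N8, N3, N7, N6, and the ring closes from N6 back onto C4. C4 carries a methyl group. N7 carries a phenyl ring, and that phenyl ring has a cyclobutyl group at its para position. N8, N3 and N6 carry no substituent, and the tetrazole is drawn with no formal charges. Cutting C4-N8 and N7-N3 takes a two-atom unit out of the ring, N3 and N8, and this unit is the first product: dinitrogen, drawn with a triple bond between N8 and N3. The second product is an open chain. The methyl group sits on C4, C4 is joined to N6 by a triple bond, N6 is joined to N7 by a single bond, and the aryl group sits on N7. N6 bears a formal plus charge and N7 a formal minus charge. On the reactant side C4 has three neighbours: the methyl carbon, N8 and N6. On the product side it has two: the methyl carbon and N6. N7 has three neighbours on the reactant side and two on the product side. No bond on the product side joins two atoms that were unconnected in the tetrazole. Only the level of the energy changes: the geometries are those of B3LYP-D3(BJ)/def2-SVP; a reaction energy is the difference between the separate, relaxed molecules of the two sides; electronic energies in the gas phase are used throughout. This step's reaction energy reads 18.4 kcal/mol at B3LYP/def2-SVP and 22.2 kcal/mol at B3LYP-D3(BJ)/def2-SVP: a shift of +3.8 kcal/mol. In this class, with 274 steps counted, the median shift is +3.6 kcal/mol and eight of ten fall between +2.9 kcal/mol and +4.3 kcal/mol; this step, one of those counted, lies inside that span. Given a further step of the class, the class's rule gives its reaction energy at B3LYP-D3(BJ)/def2-SVP as the one at B3LYP/def2-SVP plus 3.6 kcal/mol, give or take 0.7 kcal/mol (how far the span above reaches from its median); it is the shift's spread that the margin measures: how near either level comes to the true value is another matter. On this step: 18.4 kcal/mol plus 3.6 kcal/mol gives 22.0 kcal/mol; the calculation at B3LYP-D3(BJ)/def2-SVP has 22.2 kcal/mol; 0.2 kcal/mol apart, inside the margin.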